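The forecaster had before it the two drawn molecules, the list of bonds that change, and the method to be used; it had no geometry, no energy and no electronic quantity of any kind. The reaction as drawn is `Br[C:1]#[N+:5][O-:7].COC(=O)[C:4](CO)=[CH2:6]>>COC(=O)[C@@:4]1(CO)[C:1](Br)=[N:5][O:7][CH2:6]1`. To fix the names, partner A is `[O-:7][N+:5]#[C:1]Br`, which bears C1, N5 and O7, and partner B is `[CH2:6]=[C:4](CO)C(=O)OC`, which bears C4 and C6. In the drawing C1 carries the bromine atom and is joined through N5 to O7, which bears the formal negative charge. C4 carries both the ester group and the hydroxymethyl group, while C6 is an unsubstituted methylene end. C1-C4 forms and O7-C6 forms, so a ring closes, and the product as drawn contains a ring of five atoms.

From this much the forecaster reasoned that both new bonds would be made in a single cycloaddition event. It reasoned that the ester group should bring down the frontier orbitals of the alkene, so that the occupied orbital of the bromine-bearing molecule should be the one that interacts with the empty orbital of the alkene. The forecaster thought that bonding at the doubly substituted carbon would be delayed. The two new bonds were therefore expected to differ only slightly in length at the saddle point. The forecaster still expected the carbon-carbon contact to be the shorter of the two, since it judged carbon-carbon bonding to run ahead of carbon-oxygen bonding in cycloadditions of this kind. On the energy side, the forecaster argued that bromine should make its molecule more reactive and that the alkene should be a good match for it. It reasoned further that ordering the two molecules into a cyclic arrangement would still cost free energy. The saddle point was expected to come early, with both new bonds still long.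

The geometry is the natural place to begin the comparison. In the optimised saddle point the reacting atoms form a ring of five atoms, and the carbon-carbon contact appears as C1-C4 at 2.32 Å at the transition state. The forecast of 2.28 Å for C1-C4 is 0.04 Å shorter than the calculated value and counts as a hit. The carbon-oxygen contact in the same structure appears as O7-C6 at 2.18 Å. For this second distance, the forecast of 2.45 Å for O7-C6 is 0.27 Å longer than the calculated value. The forecast that the carbon-carbon contact would be the shorter of the two does not hold.

How far the bonding has come is a separate question from distance, and it needs a definition: charges are IAO charges and bond orders are Wiberg bond orders in the IAO basis, at B3LYP-D3(BJ)/def2-SVP. By that definition C1-C4 has covered 24% of the way to its product bond order at the transition state, and O7-C6 has covered 28% of the way to its product bond order. As to the position of the saddle point along the path, the blind forecast that the transition state would be early holds: this is an early transition state.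

There remains the height of the barrier, for which a convention must be stated: barriers are counted from the complex of the two partners; unless something else is named they are given in free energy (harmonic, 1 M), in the gas phase, at ωB97M-V/def2-TZVP//B3LYP-D3(BJ)/def2-SVP. The calculation arrives at a barrier in free energy (harmonic, 1 M) above the complex of the two partners at ωB97M-V/def2-TZVP//B3LYP-D3(BJ)/def2-SVP in the gas phase that comes to 17.1 kcal/mol. Regarding this quantity, the blind forecast of 17.0 kcal/mol for the barrier in free energy (harmonic, 1 M) above the complex of the two partners at ωB97M-V/def2-TZVP//B3LYP-D3(BJ)/def2-SVP in the gas phase lies 0.1 kcal/mol under the calculated value and counts as a hit.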